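The forecaster had the two drawn molecules, the product, the list of bonds that change and the shape of the approach. It had no energy, no length and no bond order. To fix the names: partner A is `[CH2:3]=[CH:8]/[CH:7]=[CH:1]/F`, which bears C1, C3, C7 and C8, and partner B is `CC(=O)/[CH:5]=[CH:6]/C(F)(F)F`, which bears C5 and C6.

The drawings carry a good deal by themselves. Partner A is a chain of four carbons with a fluorine on C1 and a plain methylene end at C3. Partner B has an acetyl group on C5 and a trifluoromethyl group on C6. In the product `CC(=O)[C@H:5]1[C@H:1](F)[CH:7]=[CH:8][CH2:3][C@@H:6]1C(F)(F)F` the two are joined in a six-membered ring. C3-C6 forms and C1-C5 forms. C8-C7 rises to a double bond. C3-C8 drops to a single bond, and C7-C1 drops to a single bond. C6-C5 drops to a single bond as well. The reacting atoms make a ring of six atoms at the transition state, the approach is exo, and the acetyl carbonyl group is s-cis to the reacting C6-C5 double bond.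

The forecaster reasoned that the acetyl and trifluoromethyl groups both pull electron density out of the double bond of the enone. It reasoned that the four-carbon chain would therefore act as the donor. The forecaster thought that the fluorine on C1 feeds weakly into the chain and pushes the reactive density to the far end, C3. In the forecaster's view the carbon bearing the trifluoromethyl group, C6, should be the one that accepts best. From this it expected C3-C6 to be the tighter contact at the transition state and C1-C5 the more open one. The forecaster thought that the size of the trifluoromethyl group would limit how close C3 and C6 could come. For the barrier, the forecaster argued that the exo approach should cost something against the alternative. It expected the two pulling groups to keep the climb accessible all the same, with thermal corrections that would trim the electronic value slightly. The forecaster pictured a ring about midway to closure with the double bonds only partly weakened, and it concluded that the transition state would be central.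

Now the geometry of the saddle point. The optimised structure has C3-C6 measuring 2.11 Å at the transition state. On this contact, the forecast of 2.15 Å for C3-C6 was 0.04 Å too long, which counts as a hit. The other new bond, at the fluorine-bearing carbon, appears as C1-C5 measuring 2.49 Å. The forecast of 2.45 Å for C1-C5 was 0.04 Å too short, which counts as a hit. For scale, the finished ring shows C3-C6 measuring 1.54 Å at the product end of the path and C1-C5 measuring 1.53 Å.

The energy comes next, and it needs a convention: barriers are counted from the separated molecules; unless something else is named they are given in enthalpy, in the gas phase, at ωB97M-V/def2-TZVP//B3LYP-D3(BJ)/def2-SVP. Splitting the electronic climb into its parts, the 16.4 kcal/mol of electronic energy to distort partner A, the 10.8 kcal/mol of electronic energy to distort partner B and the electronic interaction energy of -22.6 kcal/mol between them add up to the barrier of 4.6 kcal/mol in electronic energy above the separated molecules at B3LYP-D3(BJ)/def2-SVP in the gas phase. With the better energies and the thermal terms, the calculation finds a 13.7 kcal/mol barrier in enthalpy above the separated molecules at ωB97M-V/def2-TZVP//B3LYP-D3(BJ)/def2-SVP in the gas phase. Against that number, the blind forecast of 19.0 kcal/mol for the barrier in enthalpy above the separated molecules at ωB97M-V/def2-TZVP//B3LYP-D3(BJ)/def2-SVP in the gas phase was 5.3 kcal/mol too high. The ring closure as a whole comes with a reaction energy in enthalpy between the separate, relaxed molecules of the two sides at ωB97M-V/def2-TZVP//B3LYP-D3(BJ)/def2-SVP in the gas phase that comes to -47.2 kcal/mol.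

What remains is how far the bonds have come at the top of the climb. A word on the bookkeeping: the bond orders are of Wiberg's kind, in the IAO basis and the charges are IAO charges, at B3LYP-D3(BJ)/def2-SVP. For the two new bonds, C3-C6 has covered 41% of the way to its product bond order at the transition state, and C1-C5 has covered 23% of the way to its product bond order. The old double bonds of partner A stand at a C3-C8 bond order of 1.47 and a C7-C1 bond order of 1.53. The double bond of partner B has a C6-C5 bond order of 1.44, and the coming ring double bond has a C8-C7 bond order of 1.35. As to electrons moving between the molecules, partner A has given up 0.16 e of charge at the transition state. On average the two forming bonds stand at 32% of their change in bond order at the transition state. Regarding the place of the saddle point along the path, the blind forecast that the transition state would be central does not hold: the transition state is early.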